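`CC(=O)c1cc[c:5]([O:1]/[C:7](C)=[N:3]/C)cc1`

Which bonds change in this step, and how does its barrier, computed in two ways, stand among the steps of its class?

C5 is a carbon of a benzene ring and carries O1, and an acetyl group stands para to it on the same six-membered ring. The two ring neighbours of C5 are plain ring carbons bearing hydrogen. O1 is bonded to C7, which carries a methyl group and a double bond to N3. N3 carries a methyl group of its own. The reactant is an aryl imidate, a single uncharged molecule, with the chain O1, C7, N3 hanging from C5. The step as drawn is `CC(=O)c1cc[c:5]([O:1]/[C:7](C)=[N:3]/C)cc1>>CC(=O)c1cc[c:5]([N:3](C)[C:7](C)=[O:1])cc1`. The step drawn here, read from left to right, is a Chapman rearrangement.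

One molecule goes in and one comes out, and the four reacting atoms are C5, O1, C7 and N3. One bond forms and one breaks. C5-N3 forms, between the ring carbon and the nitrogen at the far end of the chain. C5-O1 breaks, and the ring carbon parts from the oxygen it carried. O1-C7 rises to a double bond. C7-N3 drops to a single bond. The acetyl group, the ring and both methyl groups on the chain stand as they stood. What is new in the product is an amide: N3 now bears three carbons, and O1 is a carbonyl oxygen bonded to C7 alone.

The geometries come from B3LYP-D3(BJ)/def2-SVP; the barriers, electronic energies in the gas phase, count from the reactant at its lowest located minimum. -2.7 kcal/mol: by so much this step's barrier moves from M06-2X/def2-TZVP, 39.8 kcal/mol, to ωB97M-V/def2-TZVP, 37.1 kcal/mol. The 102 steps of its class computed alike show -3.0 kcal/mol in the median for that change, eight of ten between -3.7 kcal/mol and -2.7 kcal/mol: this step lies at the upper edge of that span. For a next step of this class computed alike: add the class's median to the barrier at M06-2X/def2-TZVP and allow for 0.7 kcal/mol: so near the sum came to the barrier at ωB97M-V/def2-TZVP in eight of ten or more of these steps. This step's own sum, 36.8 kcal/mol, misses its barrier at ωB97M-V/def2-TZVP by 0.3 kcal/mol: within the allowance.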